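Between the labelled atoms of `C[N:4]=[N+:6]=[N-:8].C/[CH:1]=[CH:5]/C=O>>C[N:4]1[N:6]=[N:8][C@H:5](C=O)[C@H:1]1C`, the bonds to be made are N4-C1 and N8-C5, and no pair of bonded atoms is parted. The step drawn here, read from left to right, is a 1,3-dipolar cycloaddition of an azide to an alkene. On the left stands methyl azide, `C[N:4]=[N+:6]=[N-:8]`: a chain of N4, N6 and N8, with a methyl group on N4, a formal positive charge on N6 and a formal negative charge on N8. Its partner is crotonaldehyde, `C/[CH:1]=[CH:5]/C=O`, whose double bond C1-C5 is drawn trans, with a methyl group on C1 and the formyl group on C5. On the right stands one molecule, the triazoline `C[C@@H:1]1[C@@H:5](C=O)[N:8]=[N:6][N:4]1C`, a five-membered ring of N4, N6, N8, C5 and C1. C1-C5 drops to a single bond and N4-N6 drops to a single bond. The formal charges of the azide are gone. C1 now carries N4 beside its methyl group and its hydrogen, and C5 carries N8 beside its formyl group and its hydrogen; both are drawn as stereocentres. The energies are electronic, in the gas phase; both levels are run on one set of geometries, from B3LYP-D3(BJ)/def2-SVP; each reaction energy is taken between the separate, relaxed molecules of the two sides. This step's reaction energy reads -24.4 kcal/mol at B3LYP-D3(BJ)/def2-SVP and -27.9 kcal/mol at ωB97M-V/def2-TZVP; that is a shift of -3.5 kcal/mol. Within the class, over 636 counted steps, the median shift is -2.8 kcal/mol and eight of ten fall between -3.9 kcal/mol and -1.6 kcal/mol; among those counted, this step lies inside that span. As to a further step of the class, its reaction energy at B3LYP-D3(BJ)/def2-SVP less 2.8 kcal/mol stands for the one at ωB97M-V/def2-TZVP, allowing 1.2 kcal/mol, that span's farthest reach from its median; that margin is on the change of level alone. On this step: -24.4 kcal/mol less 2.8 kcal/mol gives -27.2 kcal/mol; the value computed at ωB97M-V/def2-TZVP is -27.9 kcal/mol, 0.7 kcal/mol away, inside the margin.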